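`CS(=O)(=O)[N:9]=[N+:8]=[N-:7].C[C:6]#[C:3]c1ncco1`

The one position that varies in this series is the group on N9, and four groups are tried there: methylsulfonyl, 4-fluorophenyl, trimethylsilyl and cyanomethyl. The four azides are `CS(=O)(=O)N=[N+]=[N-]`, `[N-]=[N+]=Nc1ccc(F)cc1`, `C[Si](C)(C)N=[N+]=[N-]` and `N#CCN=[N+]=[N-]`. All four share one partner, the alkyne `C[C:6]#[C:3]c1ncco1`, whose triple bond carries a methyl group on C6 and an oxazole ring on C3. The methylsulfonyl member, with its reacting atoms labelled, is drawn as `CS(=O)(=O)[N:9]=[N+:8]=[N-:7].C[C:6]#[C:3]c1ncco1>>CS(=O)(=O)[n:9]1[n:8][n:7][c:3](-c2ncco2)[c:6]1C`.

Every member follows this drawing. Two bonds form, N9-C6 and N7-C3, and the atoms N9, N8, N7, C3 and C6 close a ring of five atoms. As drawn, N9 meets the methyl-bearing carbon and N7 meets the oxazole-bearing carbon. The product therefore holds the methyl group and the oxazole ring on neighbouring ring carbons, and the varied group stands on the ring nitrogen beside C6, as in `Cc1c(-c2ncco2)nnn1S(C)(=O)=O`.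

The change between members thus lies on a reacting atom itself: N9 carries the group and also takes up the new bond to C6, while N7 lies two bonds away along the azide chain. Sorted by the atom bound to N9, the members make three sets: sulfur in the methylsulfonyl member, silicon in the trimethylsilyl member, and carbon in the other two, a ring carbon for 4-fluorophenyl and a methylene carbon for cyanomethyl.

Two questions are open. How high is the climb to the transition state for each group, and which other quantity changes from member to member along with it? Unless something else is named, barriers are counted from the complex of the two partners and given in electronic energy, in the gas phase, at ωB97M-V/def2-TZVP//B3LYP-D3(BJ)/def2-SVP. The calculation ranks the four azides, in rising order of the barrier in electronic energy above the complex of the two partners at ωB97M-V/def2-TZVP//B3LYP-D3(BJ)/def2-SVP in the gas phase: the methylsulfonyl member, 24.9 kcal/mol, and the cyanomethyl member, 25.5 kcal/mol, and the 4-fluorophenyl member, 25.8 kcal/mol, about the same; the trimethylsilyl member, 29.8 kcal/mol. The four barriers span a range of 4.9 kcal/mol between the lowest and the highest value of the barrier in electronic energy above the complex of the two partners at ωB97M-V/def2-TZVP//B3LYP-D3(BJ)/def2-SVP in the gas phase in the series.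

Does the reaction energy change along with the barrier? For the four cycloadditions, in rising order of the reaction energy in electronic energy between the minima at the two ends of the path at ωB97M-V/def2-TZVP//B3LYP-D3(BJ)/def2-SVP in the gas phase: the cyanomethyl member, -70.7 kcal/mol; the 4-fluorophenyl member, -68.4 kcal/mol; the methylsulfonyl member, -62.6 kcal/mol, and the trimethylsilyl member, -62.3 kcal/mol, about the same.

How far have the two new bonds come at the transition state, and which of them has come further? By bond order is meant the Wiberg bond order in the IAO basis, by charge the IAO charge, at B3LYP-D3(BJ)/def2-SVP. In the optimised structures, the transition state is early in all four members. N9-C6 has covered 19% of the way to its product bond order at the transition state of the methylsulfonyl member, and N7-C3 has covered 23% of the way to its product bond order. N9-C6 has covered 23% of the way to its product bond order at the transition state of the trimethylsilyl member, and N7-C3 has covered 23% of the way to its product bond order. N9-C6 and N7-C3 are about equally far along at the transition state of the trimethylsilyl member. N7-C3 and N9-C6 are about equally far along at the transition state of the cyanomethyl member, and at the transition state of the 4-fluorophenyl member, N7-C3 and N9-C6 are about equally far along.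

What distance separates the atom bearing the group from its carbon partner? In rising order of the length of N9-C6 at the transition state: the trimethylsilyl member, 2.17 Å; the cyanomethyl member, 2.23 Å, and the 4-fluorophenyl member, 2.25 Å, and the methylsulfonyl member, 2.26 Å, about the same.

The charges remain, taken one atom at a time, beginning at the atom that carries the group. In rising order of the charge on N9 at the transition state: the methylsulfonyl member, -0.48 e; the trimethylsilyl member, -0.45 e; the cyanomethyl member, -0.23 e; the 4-fluorophenyl member, -0.20 e. Its carbon partner comes next. In rising order of the charge on C6 at the transition state: the trimethylsilyl member, 0.03 e, and the 4-fluorophenyl member, 0.04 e, and the cyanomethyl member, 0.04 e, about the same; the methylsulfonyl member, 0.07 e. At the other end of the azide chain, in rising order of the charge on N7 at the transition state: the trimethylsilyl member, -0.16 e; the 4-fluorophenyl member, -0.12 e, and the cyanomethyl member, -0.11 e, about the same; the methylsulfonyl member, -0.08 e.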